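`C[C:6](=O)[O+:4]=[C-:3][NH2:7]`

Three atoms make up the ring in which everything changes: C6, O4 and C3. The whole step is `C[C:6](=O)[O+:4]=[C-:3][NH2:7]>>C[C:6](=O)[C:3](=[O:4])[NH2:7]`. In the reactant `C[C:6](=O)[O+:4]=[C-:3][NH2:7]` the acetyl carbon C6 is bonded to O4, and O4 is drawn with a positive formal charge and a double bond to C3. C3 carries the negative formal charge and the amino nitrogen N7. C6 keeps its methyl group and its own carbonyl oxygen on both sides of the arrow. In the product `C[C:6](=O)[C:3]([NH2:7])=[O:4]` the acetyl group sits on C3, and O4 is a carbonyl oxygen bonded to C3 alone.

Bookkeeping from the drawings: C6-O4 breaks and C6-C3 forms. The acetyl carbon changes its partner from O4 to the neighbouring C3, so the three atoms close a triangle at the saddle point. Questions to keep in mind: how long are the two sides of the triangle that meet at C6? How far has each bond come? Does the charge on C3 differ between the reactant and the saddle point?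

The saddle point and the energies at B97-D3/def2-mSVP are those of the data set of Grambow, Pattanaik and Green: electronic energies with zero-point energy in the gas phase, each side as the set optimised it. The set checked that the motion of the imaginary mode fits the bonds that change and reports no path followed down from the saddle point. Bond orders (Wiberg, IAO basis) and IAO charges are ours, at B3LYP-D3(BJ)/def2-SVP on the set's geometries, as is any energy named at that level. The set lists the step the other way round, so the barrier at the set's level is counted from the set's energies of the saddle point and of the side told here as the reactant.

For reference, the optimised structures have a C6-O4 distance of 1.41 Å in the reactant and a C6-C3 distance of 1.55 Å in the product. Against these two ordinary bonds, the triangle shows 1.60 Å for C6-O4 and 1.83 Å for C6-C3 at the transition state. In bond orders the same picture has a C6-O4 bond order of 0.60 and a C6-C3 bond order of 0.43, so C6 holds on to both neighbours there. As shares of the change: C6-O4 has made 40% of its change in bond order, and C6-C3 has made 48% of its change in bond order. Also, on average the two forming and breaking bonds stand at 44% of their change in bond order. On where the saddle point stands between the two sides: this is a central transition state.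

The two bonds from C3 that stay in place have a C3-O4 bond order of 1.33 at the transition state and a C3-N7 bond order of 1.45.

Now the charge question. The drawing puts a formal minus on C3, while the computed charges are 0.00 e on C3 in the reactant and 0.12 e on C3 at the transition state. For the carbon that changes partner, the values are 0.53 e on C6 in the reactant and 0.49 e on C6 at the transition state.

The vibrational analysis at the saddle point has a single imaginary frequency of 346i cm-1.

Energies come at the end of these notes. How high is the climb? The calculation gives a barrier above the reactant that comes to 12.1 kcal/mol. How do the two sides compare? The step comes with a -41.7 kcal/mol reaction energy. For the way back, the computed energies leave a reverse barrier above the product that comes to 53.8 kcal/mol.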